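The first reaction is drawn as `[H]/[N:2]=[CH:4]/C.[H]/N=[C:11](\C)[OH:12]>>[H]/N=[C:11](\C)[NH:2][CH:4](C)[OH:12]`, and the second as `[H]/N=C(/C)C(=C)[N:8]=[O:5].[OH2:9]>>[H]/N=C(/C)C(=C)[N:8]([OH:5])[OH:9]`. The drawings fix which atoms are joined to which, and the discussion begins there.

The first reaction takes in the imine `[H]/[N:2]=[CH:4]/C` and the imidic acid `[H]/N=[C:11](\C)[OH:12]`. In the imine, N2 carries a hydrogen and is double-bonded to C4, and C4 bears a methyl group and a hydrogen. In the imidic acid, C11 bears a methyl group, a doubly bonded nitrogen and the hydroxyl oxygen O12. Here C11-N2 forms and O12-C4 forms, while C11-O12 breaks; C4-N2 drops to a single bond. Read across the arrow, O12 has moved from C11 to C4 with its hydrogen, and N2 has taken its place on C11. What stands at the end is `[H]/N=[C:11](\C)[NH:2][CH:4](C)[OH:12]`. There C11 keeps its methyl group and its doubly bonded nitrogen and is now joined to N2, and C4 has become a saturated carbon bearing a methyl group, a hydrogen, O12 and N2. The product holds a chain running from C11 through N2 to C4, a link present in neither starting structure. Every atom of the imine and of the imidic acid reappears in the product. At the transition state the reacting atoms C11, O12, C4 and N2 form a ring of four atoms.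

All barriers here stand at ωB97M-V/def2-TZVP on geometries from B3LYP-D3(BJ)/def2-SVP in the gas phase; each barrier is counted from the separated molecules. A frequency calculation at B3LYP-D3(BJ)/def2-SVP gives the zero-point and thermal terms; the temperature is 298.15 K. The first reaction's barrier in kcal/mol: electronic energy 57.9; with zero-point energy 58.4; enthalpy 57.6; free energy (harmonic, 1 atm) 71.1; free energy (low modes after Grimme, 1 M) 69.2.

The second reaction takes in `[H]/N=C(/C)C(=C)[N:8]=[O:5]` and water, `[OH2:9]`. The organic structure has a central carbon with a methylene end, joined on one side to an imine carbon that bears a methyl group and on the other to a nitroso group, in which N8 is double-bonded to O5. Water brings O9 and H9. In this drawing N8-O9 forms and O5-H9 forms, while O9-H9 breaks; N8-O5 drops to a single bond. Followed over the arrow, H9 has moved from O9 to O5, and O9 has become attached to N8. The product is `[H]/N=C(/C)C(=C)[N:8]([OH:5])[OH:9]`, in which N8 bears two hydroxyl groups, O5 with the former H9 and O9 with the hydrogen it kept, and remains joined to the carbon with the methylene end. The imine, the methyl group and the methylene end look alike on both sides of the arrow, and the changes are confined to the nitroso group and the water. Here too all the atoms that go in are found again in the product. The reacting atoms N8, O5, H9 and O9 form a ring of four atoms at the transition state.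

The second reaction's barrier in kcal/mol: electronic energy 53.1; with zero-point energy 52.4; enthalpy 51.0; free energy (harmonic, 1 atm) 62.1; free energy (low modes after Grimme, 1 M) 60.4. From 1 atm to 1 M both free-energy barriers fall by 1.9 kcal/mol at 298.15 K (RT ln 24.46): in each reaction two molecules become one saddle point. The low modes' treatment after Grimme moves the first reaction's barrier by about 0.0 and the second's by about +0.3 kcal/mol in the last step, apart from the standard state.

Laid over one another, the two drawings share an outline. In each, two new bonds appear, one bond is lost, and a double bond between heavy atoms ends up single: a carbon-nitrogen double bond in the first reaction, a nitrogen-oxygen double bond in the second. Elsewhere the drawings part company. The first reaction moves a hydroxyl group from one carbon to another, and the second moves a single hydrogen from one oxygen to another. The first product holds an amidine unit, a carbon bonded to two nitrogens, and beside it a carbon that bears both nitrogen and oxygen. The second product holds a nitrogen bearing two oxygens. The bonds to hydrogen sit in different places in the two drawings: in the second reaction a hydrogen of the water is itself one of the ring atoms, and in the first reaction every hydrogen stays on the atom that carried it at the start.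

One or more of the bonds that form or break in the second reaction end at a hydrogen atom, in the first reaction none does; both start from two molecules and end as one; the two are paired because their electronic barriers lie within 5.0 kcal/mol, their heavy atoms within three, they share no molecule and are not of one class. The first reaction's barrier is the higher in both: by 4.8 kcal/mol in electronic energy and by 8.8 kcal/mol in free energy (low modes after Grimme, 1 M), a gap wider by 4.0 kcal/mol. Step by step, the first reaction's barrier less the second's changes by +1.2 with zero-point energy, by +0.6 on the way to enthalpy, by +2.4 on the way to free energy and by -0.2 kcal/mol in the last step; a plus raises the first reaction's barrier against the second's. The largest of the four parts is that of the step to free energy; among pairs of this kind (a hydrogen at the changing bonds in one reaction alone; both from two molecules to one) chosen as this one is, computed alike, in which one step leads at all, it is that step in 42 of every 100. From enthalpy to free energy (harmonic, 1 atm) the first reaction's barrier shifts by +13.5 and the second reaction's by +11.1 kcal/mol; 2.4 kcal/mol lies between the two steps, and the higher one is the first reaction's. The first reaction's step from enthalpy to free energy (harmonic, 1 atm), +13.5 kcal/mol, by its parts: +10.6 from translation, +5.5 from rotation, -2.6 kcal/mol from vibrations. The second reaction: translation +10.2, rotation +2.9, vibrations -2.0 kcal/mol: together the step of +11.1 kcal/mol from enthalpy to free energy (harmonic, 1 atm). The gap between the two steps comes from the motion of whole molecules (translation and rotation), 3.0 kcal/mol; 0.6 kcal/mol of it is taken back by the vibrations; in 82 of 100 pairs of this kind in which this step leads the larger of the two differences comes from the motion of whole molecules. In this pair, as in 67 of 100 of its kind, the lower zero-point step is that of the reaction with a hydrogen among the atoms whose bonds form or break; here every pair of the kind is counted, whichever step leads, and only the two zero-point steps are compared.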